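I start with what is drawn. One molecule is `C[C:5](C)=[N+:1]=[N-:3]`. C5 carries two methyl groups and is joined to N1. N1 bears the formal positive charge, and the end atom N3 bears the negative one. The other molecule is `CS(=O)(=O)[C:9](C)=[CH2:2]`. C9 carries a methyl group and the methylsulfonyl group. C2 is a plain methylene end, joined to C9 by a double bond.

Now the product, `CS(=O)(=O)[C@:9]1(C)[N:3]=[N:1][C:5](C)(C)[CH2:2]1`. I trace what is bonded to what. C5 is now attached to C2. N3 is now attached to C9. So two bonds form: C5-C2 is a new bond, and N3-C9 is a new bond. The product holds a ring, and I go round it atom by atom: C9, N3, N1, C5, C2, then back to C9. The formal charges on the nitrogen atoms are gone. C5-N1 drops to a single bond. C2-C9 drops to a single bond. C9 ends up with four different neighbours, a stereocentre as drawn.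

At the saddle point the reacting atoms form a ring of five atoms. Its geometry, and the geometries of the minima on both sides, were optimised at B3LYP-D3(BJ)/def2-SVP in the gas phase. Every other level is a single point on those structures.

What is open? How high is the climb from the two free molecules? And how much does the answer depend on the level that is named with it? I need a convention before any energy: energies are given in electronic energy at B3LYP-D3(BJ)/def2-SVP in the gas phase, unless something else is named, and a barrier is counted from the separated molecules.

I take the shifts one by one, keeping the geometry's own level as my reference. I begin with the change of basis set alone. In the calculation, going from B3LYP-D3(BJ)/def2-SVP to B3LYP-D3(BJ)/6-31G(d)//B3LYP-D3(BJ)/def2-SVP, in electronic energy in the gas phase, moves the barrier, counted from the separated molecules, by 0.2 kcal/mol, which counts as about the same. That one is done. Next I turn to the second level on my list. Here going from B3LYP-D3(BJ)/def2-SVP to PBE0-D3(BJ)/def2-TZVP//B3LYP-D3(BJ)/def2-SVP, in electronic energy in the gas phase, raises the barrier, counted from the separated molecules, by 2.8 kcal/mol. I note it and move on to the remaining level. For that one, going from B3LYP-D3(BJ)/def2-SVP to ωB97X-D/6-311+G(d,p)//B3LYP-D3(BJ)/def2-SVP, in electronic energy in the gas phase, raises the barrier, counted from the separated molecules, by 4.1 kcal/mol.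

Now the barriers themselves, in the same order of levels. For this saddle point, the barrier in electronic energy above the separated molecules in the gas phase, always with the saddle point and the minima on both sides as optimised at B3LYP-D3(BJ)/def2-SVP, comes to 1.3 kcal/mol at B3LYP-D3(BJ)/def2-SVP, 1.1 kcal/mol at B3LYP-D3(BJ)/6-31G(d), 4.1 kcal/mol at PBE0-D3(BJ)/def2-TZVP and 5.5 kcal/mol at ωB97X-D/6-311+G(d,p).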